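The forecaster in this case could see the reactant `CCCC(=O)N=[N+]=[N-]`, the two products `CCCN=C=O` and `N#N`, the list of bonds that change, the level and the medium, and it could see no number of the calculation. The labelled reaction is `CC[CH2:4][C:9](=O)[N:8]=[N+:3]=[N-:5]>>CC[CH2:4][N:8]=[C:9]=O.[N:3]#[N:5]`. In the reactant C4 stands on the carbonyl carbon C9, and C9 carries the chain N8, N3, N5. In the products C4 stands on N8, C9 keeps its oxygen and is doubly bonded to N8, and N3 and N5 have left as dinitrogen. One bond forms, C4-N8, and two break, C4-C9 and N8-N3, while C9-N8 rises to a double bond and N3-N5 to a triple bond. What the drawings leave open is how high the barrier stands, how long the changing bonds are at the saddle point, and how far each has come there.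

The forecaster reasoned that C4 would migrate from C9 to N8 in the same motion that breaks N8-N3. It argued that no free nitrene would intervene, and that sharing one transition state should spare the cost of unmasking such a species outright. The forecaster thought that a primary alkyl carbon would migrate with limited ability because it would bring only a plain sigma bond to the bridging array. Dinitrogen should be an excellent leaving fragment, and the forecaster reasoned that this should lower the cost of stretching the nitrogen-nitrogen bond. The forecaster concluded with one figure for the barrier. It expected C4-C9 to be clearly lengthened at the transition state, and it expected N8-N3 to be stretched toward rupture with the bond not yet gone. It judged that bond breaking and bond forming should be equally advanced, and it concluded that the transition state would be central.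

The energies come next. The level is ωB97M-V/def2-TZVP//B3LYP-D3(BJ)/def2-SVP in the gas phase and the energies are given in electronic energy, unless something else is named; a barrier is counted from the reactant at its lowest located minimum. The calculation gives a barrier in electronic energy above the reactant at its lowest located minimum at ωB97M-V/def2-TZVP//B3LYP-D3(BJ)/def2-SVP in the gas phase that comes to 27.7 kcal/mol. The blind forecast of 28.0 kcal/mol for the barrier in electronic energy above the reactant at its lowest located minimum at ωB97M-V/def2-TZVP//B3LYP-D3(BJ)/def2-SVP in the gas phase came out 0.3 kcal/mol too high, which counts as a hit. The step as a whole carries a -52.2 kcal/mol reaction energy in electronic energy between the separate, relaxed molecules of the two sides at ωB97M-V/def2-TZVP//B3LYP-D3(BJ)/def2-SVP in the gas phase.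

Geometry is the next question, beginning with the bond that ties the migrating carbon to the carbonyl carbon. The reactant has a C4-C9 distance of 1.51 Å at the reactant end of the path, and the optimised transition state has a C4-C9 distance of 1.59 Å at the transition state. The forecast of 1.85 Å for C4-C9 came out 0.26 Å too long. The leaving dinitrogen is attached through the other breaking bond. Here the structures carry an N8-N3 distance of 1.24 Å at the reactant end of the path and an N8-N3 distance of 1.81 Å at the transition state. The forecast of 1.60 Å for N8-N3 came out 0.21 Å too short. At the forming end, the path runs between a C4-N8 distance of 2.18 Å and a C4-N8 distance of 1.44 Å at the product end of the path.

For the remaining question, by bond order is meant the Wiberg bond order in the IAO basis, by charge the IAO charge, at B3LYP-D3(BJ)/def2-SVP. The path has a single stage. At the saddle point the calculation finds C4-N8 with a bond order of 0.17 at the transition state, C4-C9 with a bond order of 0.78 and N8-N3 with a bond order of 0.46. The bond order of C4-C9 at the transition state, 0.78, is larger than that of N8-N3, 0.46. The two remaining bonds on the list stand at C9-N8 with a bond order of 1.45 at the transition state and N3-N5 with a bond order of 2.88. At the inner nitrogen the structures have N8 with a charge of -0.32 e at the reactant end of the path and N8 with a charge of -0.25 e at the transition state. Its neighbour in the leaving pair has N3 with a charge of 0.36 e at the reactant end of the path and N3 with a charge of 0.14 e at the transition state.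

The progress of each bond can be stated directly. C4-N8 has made 16% of its change in bond order, and C4-C9 has made 21% of its change in bond order. N8-N3 has made 68% of its change in bond order. Bond breaking, chiefly of N8-N3, is thus ahead of bond forming, contrary to the forecast that the two would be equally advanced. At the transition state, N8-N3 is further along than C4-N8, and at the transition state, N8-N3 is further along than C4-C9. Along the path C4-N8 lags behind N8-N3, and along the path C4-C9 lags behind N8-N3. The three forming and breaking bonds have made 35% of their change in bond order on average at the transition state. The blind forecast that the transition state would be central does not hold: this is an early transition state.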